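`C1C[C:7]([CH3:1])=[C:5]([C:4](C2CC2)=[O:8])C1>>C1C[C:7](=[CH2:1])/[C:5](=[C:4](/C2CC2)[OH:8])C1`

`N#Cc1cccc([C:4]([C:5]2=[C:7]([CH3:1])CCC2)=[O:8])c1>>N#Cc1cccc(/[C:4](=[C:5]2\CCC[C:7]2=[CH2:1])[OH:8])c1`

The two reactions drawn here belong to one class: read from left to right, each is a [1,5] sigmatropic shift of hydrogen from a methyl group, cis to the carbonyl group, to the oxygen of an enone or enal, giving a dienol.

The single change: the cyclopropyl member carries a cyclopropyl group on C4, the 3-cyanophenyl member a 3-cyanophenyl group on C4, and every other atom of the two reactants is identical. Each reactant is built on a five-membered carbocycle with one double bond in the ring. That double bond joins C7 and C5. C7 bears the methyl carbon C1, which holds the migrating hydrogen H1. C5 bears the carbonyl carbon C4, and O8 is the carbonyl oxygen. Read as a chain, the reacting atoms run C1, C7, C5, C4, O8.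

The bond changes are the same in both members. H1-C1 breaks and H1-O8 forms, one bond of each kind. Along the chain, C1-C7 rises to a double bond, C7-C5 drops to a single bond, C5-C4 rises to a double bond and C4-O8 drops to a single bond.

The changed group is bonded directly to C4. That carbon is neither end of H1-C1 or H1-O8; it stands next to O8 and holds both C5-C4 and C4-O8. In the cyclopropyl member, the three-membered ring is joined to C4 through one of its carbons. In the 3-cyanophenyl member, a benzene ring is joined to C4, and its cyano group stands at the meta position, outside the chain.

Each product keeps the carbocycle, now with both double bonds outside it: a methylene end, C1, on C7, and C5 joined to C4, which bears the hydroxyl oxygen O8 and the changed group.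

The zero of both barriers is the reactant at its lowest located minimum; a gap is called only where it is larger than 1.0 kcal/mol; the level and the medium stay the same throughout: B3LYP-D3(BJ)/def2-SVP, in the gas phase; each structure is optimised at B3LYP-D3(BJ)/def2-SVP, and the harmonic frequencies are computed on it at the same level; 298.15 K and 1 atm, ideal gas, are the conditions of the free energies.

The cyclopropyl member comes to a barrier of 29.6 kcal/mol in electronic energy, the 3-cyanophenyl member to one of 28.7 kcal/mol: the two lie 0.9 kcal/mol apart, too close to call.

In free energy one finds a barrier of 28.2 kcal/mol for the cyclopropyl member and of 26.8 kcal/mol for the 3-cyanophenyl member; the 3-cyanophenyl member's is the lower by 1.4 kcal/mol.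

The change from electronic energy to free energy moves the cyclopropyl member's barrier by -1.4 kcal/mol and the 3-cyanophenyl member's by -1.9 kcal/mol; the gap, the 3-cyanophenyl member's barrier less the cyclopropyl member's, goes from -0.9 kcal/mol to -1.4 kcal/mol: a move of 0.5 kcal/mol.

With 199 pairs of 138 reactions of this class counted, the sizes of the moves have these medians: 1.6 kcal/mol for a barrier, 0.2 kcal/mol for a gap; for eight of ten gaps the move is 0.4 kcal/mol or less; of the 77 pairs whose gap is called in electronic energy, the order in free energy is the same in 66, the reverse in none and too close to call in 11; this pair is one of those counted.

As for a further pair of this class, the gap in free energy is usually found within 0.4 kcal/mol of the gap in electronic energy; a single barrier is another matter: its median move, 1.6 kcal/mol, is at least twice the gap's, 0.2 kcal/mol; these numbers leave aside how near the harmonic treatment comes to the truth.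

This pair's gap moves by 0.5 kcal/mol, beyond the allowance of 0.4 kcal/mol; and an order that cannot be called in electronic energy is called in free energy: the lower barrier is the 3-cyanophenyl member's.

How often such an estimate holds was counted on some computed cases of the class; for further cases it may hold less often.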